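`O=[S:4]1(=O)[CH2:1][CH:3]=[CH:5][C@@H:7]1c1ccccc1F`

What becomes of C1-S4 and C7-S4, and of C1-C3, C3-C5 and C5-C7, in `O=[S:4]1(=O)[CH2:1][CH:3]=[CH:5][C@@H:7]1c1ccccc1F>>O=[S:4]=O.Fc1ccccc1/[CH:7]=[CH:5]/[CH:3]=[CH2:1]`?

As drawn, from left to right, this step is a cheletropic loss of sulfur dioxide from a 3-sulfolene to a diene.

Let us take the bonds one at a time. C1-S4 breaks, and C7-S4 breaks as well, in the same step. These are the two bonds that hold the sulfur in the reactant. The other three bonds in your question stay between the same carbon atoms, and their orders change: C3-C5, the double bond of the reactant, drops to a single bond, while C1-C3 rises to a double bond and C5-C7 rises to a double bond. No pair of atoms that is unbonded in the reactant ends up bonded here.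

Now look at what sits on those atoms in the reactant, `O=[S:4]1(=O)[CH2:1][CH:3]=[CH:5][C@@H:7]1c1ccccc1F`. It is a five-membered ring of one sulfur and four carbons. S4 carries two oxygens, each drawn with a double bond, and they stay on it. C1 is a methylene carbon with two hydrogens. C3 and C5 carry one hydrogen each. C7 carries one hydrogen and a phenyl ring with a fluorine on the ring carbon next to the point of attachment, and it is the one stereocentre of the molecule.

Two molecules leave the step. One is sulfur dioxide, `O=[S:4]=O`, where S4 bears its two oxygens and nothing else. The other is the open-chain diene `[CH2:1]=[CH:3]/[CH:5]=[CH:7]/c1ccccc1F`: C1 is now a terminal methylene, and C7 is no longer a stereocentre, with the C5-C7 double bond drawn trans.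

Counted from the reactant at its lowest located minimum: electronic energies, gas phase, geometries from B3LYP-D3(BJ)/def2-SVP throughout.

+1.4 kcal/mol: by so much this step's barrier moves from B3LYP/def2-SVP, 14.1 kcal/mol, to B3LYP-D3(BJ)/def2-SVP, 15.5 kcal/mol.

Of its class 477 steps are computed alike: for them that move has a median of 0.0 kcal/mol, and eight of ten lie between -1.0 kcal/mol and +1.1 kcal/mol: this step lies over the upper end of that span.

The class's median move, 0.0 kcal/mol, is small: what counts on a next step of this class computed alike is the allowance: the barrier at B3LYP/def2-SVP with the median added came within 1.1 kcal/mol of the barrier at B3LYP-D3(BJ)/def2-SVP in eight of ten or more of these steps.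

Tried on this step: 14.1 kcal/mol expected, 15.5 kcal/mol found at B3LYP-D3(BJ)/def2-SVP: off by 1.4 kcal/mol, outside the allowance. With the geometries unchanged, a better level, ωB97M-V/def2-TZVP, gives this step a barrier of 29.0 kcal/mol.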